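Good morning, everyone. Begin at the reactant end of the path, with every bond still as drawn, and keep this reaction in front of you: `[CH3:4][C:7][Br:1]>>[CH2:4]=[CH:7][Br:1]`. Take a pencil for this; everything in the next few sentences comes straight from the drawing. Read the left side atom by atom. C4 carries three hydrogens, and we will call one of them H4. C7 is bonded to just two neighbours, C4 and Br1. Now read the right side. C4 carries two hydrogens and is double-bonded to C7, and C7 holds Br1 and the former H4, which gives C7 three neighbours. Compare the two sides and you can list the changes yourself. H4 sits on C4 on the left and on C7 on the right. So the H4-C7 bond forms and the H4-C4 bond breaks. C4 and C7 are directly bonded on both sides, so H4 travels between two neighbouring atoms. C4-C7 rises to a double bond. Br1 sits on C7 on both sides, and the other two hydrogens stay on C4.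

As drawn, from left to right, this step is a 1,2-shift of hydrogen in a singlet carbene.

You now know which atoms to watch, and we will take the open points one at a time, as the path reaches them. For the energies, note that what follows is electronic energy at B3LYP-D3(BJ)/def2-SVP in the gas phase wherever nothing else is named, with each barrier counted from the minimum at the reactant end of the path. For the bonds, note that the bond orders are of Wiberg's kind, in the IAO basis and the charges are IAO charges.

Now keep your eye on H4-C7 and H4-C4. Where does H4 stand on the climb? 25% into the stretch of the path in which the bonds change, the electronic energy at B3LYP-D3(BJ)/def2-SVP in the gas phase stands at 6.8 kcal/mol above the minimum at the reactant end of the path; H4-C7 is 1.58 Å long (bond order 0.19), H4-C4 is 1.16 Å long (0.73).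

How high does the path go? The calculation gives a barrier of 12.1 kcal/mol in electronic energy above the minimum at the reactant end of the path at B3LYP-D3(BJ)/def2-SVP in the gas phase. Right beside it stands a barrier of 10.9 kcal/mol in electronic energy above the minimum at the reactant end of the path at ωB97M-V/def2-TZVP//B3LYP-D3(BJ)/def2-SVP in the gas phase.

Where does the transition state lie? The transition state comes at 52% of the stretch of the path in which the bonds change. Judged by how far the bond changes have come, the transition state is central. Along the path the bonds change in one stage.

Now pass over the summit and look again at H4-C7 and H4-C4. 96% into the stretch of the path in which the bonds change, the electronic energy at B3LYP-D3(BJ)/def2-SVP in the gas phase stands at 15.0 kcal/mol below the minimum at the reactant end of the path; H4-C7 is 1.14 Å long (bond order 0.88), H4-C4 is 1.72 Å long (0.06).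

And note: the point at 96% of that stretch is not the path's end: its energy stands 44.3 kcal/mol above the minimum at the product end of the path. The step as a whole has a reaction energy of -59.3 kcal/mol in electronic energy between the minima at the two ends of the path at B3LYP-D3(BJ)/def2-SVP in the gas phase.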